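How does the aryl ring get from oxygen to sulfur in this molecule?

Let us take it slowly and begin with the drawing. Here is the step: `CS[C:7](=[S:3])[O:4][c:9]1ccccc1C#N>>CS[C:7]([S:3][c:9]1ccccc1C#N)=[O:4]`. On the left, C7 carries three things: a methylthio group, a double bond to S3 and a single bond to O4. O4 is joined in turn to C9, a carbon of the benzene ring. The ring carbon next to C9 bears the cyano group. On the right, C7 still carries the methylthio group, but S3 is now the atom joined to C9, and O4 is doubly bonded to C7.

The step drawn here, read from left to right, is a 1,3 shift of an aryl group from oxygen to sulfur in O-aryl thiono compounds.

Now list the changes at the reacting atoms. C9-S3 forms and C9-O4 breaks. As drawn, O4-C7 rises to a double bond and C7-S3 drops to a single bond. The benzene ring is a six-membered ring on both sides, and the cyano group stays on its carbon. The methylthio group on C7 also stays as it is.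

What the drawing leaves open is how high the path climbs and where its top lies, and for those we need the calculation. Two conventions come along with it. What follows is electronic energy at B3LYP-D3(BJ)/def2-SVP in the gas phase, with each barrier counted from the minimum at the reactant end of the path, wherever nothing else is named. The charges are IAO charges and the bond orders are of Wiberg's kind, in the IAO basis.

Now walk along the path. Take the two bonds at C9, C9-S3 and C9-O4: once 1% of the stretch of the path in which the bonds change lies behind, the electronic energy at B3LYP-D3(BJ)/def2-SVP in the gas phase has come to 14.1 kcal/mol above the minimum at the reactant end of the path; C9-S3 measures 2.62 Å (bond order 0.06), C9-O4 measures 1.43 Å (0.92). The atom to keep watching is C9.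

How high is the top of the path? The calculation finds a barrier that comes to 38.9 kcal/mol in electronic energy above the minimum at the reactant end of the path at B3LYP-D3(BJ)/def2-SVP in the gas phase. Right beside it stands a barrier that comes to 38.9 kcal/mol in electronic energy above the minimum at the reactant end of the path at ωB97M-V/def2-TZVP//B3LYP-D3(BJ)/def2-SVP in the gas phase.

Where along the path does the transition state lie? The transition state comes at 51% of the stretch of the path in which the bonds change.

And how far have the bonds at C9 come by then? Early or late is judged here by the bond orders: on average the two forming and breaking bonds have come 54% of their way at the transition state (early under 40%, late over 60%), which makes it central; the place on the way, in per cent of the stretch, is a second measure. Along the path the bonds change in one stage.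

Now return to C9-S3 and C9-O4 and read them again: once 77% of the stretch of the path in which the bonds change lies behind, the electronic energy at B3LYP-D3(BJ)/def2-SVP in the gas phase has come to 27.2 kcal/mol above the minimum at the reactant end of the path; C9-S3 measures 2.08 Å (bond order 0.87), C9-O4 measures 2.07 Å (0.13).

From the point at 77% of that stretch the energy has 39.7 kcal/mol yet to fall to the minimum at the product end of the path. The step comes out with a -12.5 kcal/mol reaction energy in electronic energy between the minima at the two ends of the path at B3LYP-D3(BJ)/def2-SVP in the gas phase.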